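`[O:3]=[CH2:2].C=N[N:1](C)[CH:4]=O`

Let us take this case from the bonds, you and I. Two bonds have to be made: C2-N1 forms and C4-O3 forms. One bond has to go: N1-C4 breaks. Now look at where these atoms sit. The small partner is `[O:3]=[CH2:2]`, with C2 and O3 joined by a double bond. The other partner is `C=N[N:1](C)[CH:4]=O`. Its N1 carries a methyl group, a second nitrogen that is doubly bonded to a methylene end, and the formyl carbon C4. In the product `C=N[N:1](C)[CH2:2][O:3][CH:4]=O` the atoms C2 and O3 stand between N1 and C4, so the small partner has been inserted into the link from nitrogen to the formyl group. The C2-O3 bond drops to a single bond in the drawing.

How many atoms take part? Four: N1, C2, O3 and C4, and at the transition state the reacting atoms form a ring of four atoms.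

That leaves you with questions. How high is the top of the path? Where on the path does it lie? And what can be said about the order of the two new bonds?

Two conventions, then we walk. For the energies, the level is B3LYP-D3(BJ)/def2-SVP in the gas phase and the energies are given in electronic energy, unless something else is named; a barrier is counted from the complex of the two partners. For the bonds, bond orders are Wiberg bond orders in the IAO basis.

Start at the reactant end and look at the two gaps that must close and at the link from N1 to the formyl carbon. In the calculation, 1% into the stretch of the path in which the bonds change, the electronic energy at B3LYP-D3(BJ)/def2-SVP in the gas phase stands at 11.2 kcal/mol above the complex of the two partners; C2-N1 is 2.36 Å long (bond order 0.07), C4-O3 is 2.55 Å long (0.01), N1-C4 is 1.40 Å long (1.08).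

What do you watch next? Keep your eye on the same three bonds and go on to the top of the energy profile. There, 39% into that stretch the energy stands at 36.1 kcal/mol; C2-N1 is 1.68 Å long (bond order 0.66), C4-O3 is 2.06 Å long (0.24), N1-C4 is 1.61 Å long (0.72).

Where does the transition state lie? You can place it on the path directly: the transition state lies at 39% of the stretch of the path in which the bonds change. How does it stand by the progress of the bonds? By that count, judged by how far the bond changes have come, the transition state is central.

How high is it, then? The path's own level yields a barrier of 36.1 kcal/mol in electronic energy above the complex of the two partners at B3LYP-D3(BJ)/def2-SVP in the gas phase. An energy taken on the same geometries with the second method comes out as a barrier of 33.3 kcal/mol in electronic energy above the complex of the two partners at ωB97M-V/def2-TZVP//B3LYP-D3(BJ)/def2-SVP in the gas phase.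

Does the path pause anywhere between the two ends? As computed, the path runs in one stage.

Now the question about the two new bonds, the one at nitrogen and the one at oxygen. Compare them at the top of the profile to begin with: at the transition state, C4-O3 is less advanced than C2-N1. And over the whole walk from the reactant end to the product end? On that, along the path C4-O3 lags behind C2-N1.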